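`C[N:8]=[N+:6]=[N-:7].C[C:3](C)=[CH:2]C1CCC1`

Two methyl groups sit on C3 of the alkene, and C2 carries one hydrogen and a cyclobutyl ring. In the azide a methyl group sits on N8, N6 stands in the middle of the chain of three nitrogens, and N7 at the other end bears no group at all. The step as drawn is `C[N:8]=[N+:6]=[N-:7].C[C:3](C)=[CH:2]C1CCC1>>C[N:8]1[N:6]=[N:7][C@H:2](C2CCC2)[C:3]1(C)C`. The step drawn here, read from left to right, is a 1,3-dipolar cycloaddition of an azide to an alkene.

Which atoms join? Two bonds form, N8-C3 and N7-C2. The nitrogen with the methyl group goes to the carbon with two methyl groups, and the bare end nitrogen goes to the carbon with the cyclobutyl ring. C3-C2 drops to a single bond, and N8-N6 drops to a single bond as well. A ring of five atoms closes.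

How high is the saddle point on the way to this ring? And does one number answer that, or does the answer change with the kind of energy and with the place where the count starts? Here the level is ωB97M-V/def2-TZVP//B3LYP-D3(BJ)/def2-SVP in the gas phase, the energies are given in electronic energy and a barrier is counted from the separated molecules, unless something else is named. For this step the calculation finds a barrier that comes to 20.4 kcal/mol in electronic energy above the separated molecules at ωB97M-V/def2-TZVP//B3LYP-D3(BJ)/def2-SVP in the gas phase.

What becomes of that height once the vibrations of the molecules enter? Next comes a barrier that comes to 21.3 kcal/mol in electronic energy with zero-point energy above the separated molecules at ωB97M-V/def2-TZVP//B3LYP-D3(BJ)/def2-SVP in the gas phase. The enthalpy gives a barrier that comes to 20.6 kcal/mol in enthalpy above the separated molecules at ωB97M-V/def2-TZVP//B3LYP-D3(BJ)/def2-SVP in the gas phase.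

And the free energy? The free energy of activation is the difference in Gibbs free energy between the saddle point and the chosen starting state, the quantity that enters a rate. The calculation has a barrier that comes to 34.3 kcal/mol in free energy (harmonic, 1 atm) above the separated molecules at ωB97M-V/def2-TZVP//B3LYP-D3(BJ)/def2-SVP in the gas phase. The treatment of the low modes is a further choice, which brings a barrier that comes to 34.6 kcal/mol in free energy (low modes after Grimme, 1 atm) above the separated molecules at ωB97M-V/def2-TZVP//B3LYP-D3(BJ)/def2-SVP in the gas phase. The standard state is a choice too, and a change of it brings a barrier that comes to 32.4 kcal/mol in free energy (harmonic, 1 M) above the separated molecules at ωB97M-V/def2-TZVP//B3LYP-D3(BJ)/def2-SVP in the gas phase. Both choices made at once yield a barrier that comes to 32.7 kcal/mol in free energy (low modes after Grimme, 1 M) above the separated molecules at ωB97M-V/def2-TZVP//B3LYP-D3(BJ)/def2-SVP in the gas phase.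

From where is all this counted? A second starting point carries a barrier that comes to 25.5 kcal/mol in electronic energy above the complex of the two partners at ωB97M-V/def2-TZVP//B3LYP-D3(BJ)/def2-SVP in the gas phase. Its free-energy counterpart is a barrier that comes to 27.5 kcal/mol in free energy (low modes after Grimme, 1 M) above the complex of the two partners at ωB97M-V/def2-TZVP//B3LYP-D3(BJ)/def2-SVP in the gas phase.

Where does the step lead? The path has a reaction energy that comes to -22.4 kcal/mol in electronic energy between the minima at the two ends of the path at B3LYP-D3(BJ)/def2-SVP in the gas phase. The step has a reaction energy that comes to -28.1 kcal/mol in electronic energy between the minima at the two ends of the path at ωB97M-V/def2-TZVP//B3LYP-D3(BJ)/def2-SVP in the gas phase.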